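`[CH2:7]=[O+:8][O-:6].O=[N+]([O-])/[CH:9]=[CH:4]/C1CC1`

The bonds at stake are C7-C9, O6-C4, C7-O8 and C9-C4: `[CH2:7]=[O+:8][O-:6].O=[N+]([O-])/[CH:9]=[CH:4]/C1CC1>>O=[N+]([O-])[C@@H:9]1[CH2:7][O:8][O:6][C@H:4]1C1CC1`. C7-C9 and O6-C4 form, C7-O8 drops to a single bond, and C9-C4 drops to a single bond. None of the four breaks outright.

What does each partner bring? The first, `[CH2:7]=[O+:8][O-:6]`, is a chain of three atoms, C7, O8 and O6, with the formal positive charge on the central O8 and the formal negative charge on the terminal O6. C7 is a methylene end, double-bonded to O8. The other partner, `O=[N+]([O-])/[CH:9]=[CH:4]/C1CC1`, carries its double bond between C9 and C4, with the nitro group on C9 and the cyclopropyl ring on C4.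

Which end meets which? The methylene end C7 bonds to C9, the carbon with the nitro group, and the terminal O6 bonds to C4, the carbon with the cyclopropyl ring. The central O8 takes no new partner and stays between C7 and O6.

What does that make? The product is `O=[N+]([O-])[C@@H:9]1[CH2:7][O:8][O:6][C@H:4]1C1CC1`. Its new ring has five atoms, in the order C9, C7, O8, O6, C4, and it closes through the two new bonds. The two oxygens stand next to each other in that ring, so it holds a peroxide link. The formal charges of the chain are gone in the product, and the nitro group keeps its own. C9 and C4 are stereocentres as drawn, and the cyclopropyl ring stays intact on C4.

What lies between the two sides? Both new bonds belong to the same step, and one saddle point links the partners to the product. At that saddle point the ring of the reacting atoms has the exo shape.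

What does it cost to reach it?

Energies are electronic, at B3LYP-D3(BJ)/def2-SVP; the barrier is counted from the complex of the two partners; each number in a solvent rests on single points at the gas-phase geometries and is set against the gas phase; 0.5 kcal/mol or less counts as about the same. The calculation finds a barrier of 4.7 kcal/mol in the gas phase for this step. Acetonitrile lowers the barrier by 1.2 kcal/mol in the conductor-like model and lowers it by 2.2 kcal/mol in SMD. Toluene lowers the barrier by 0.7 kcal/mol in the conductor-like model and lowers it by 1.4 kcal/mol in SMD. In the conductor-like model the barrier comes out about the same in acetonitrile and in toluene: 0.5 kcal/mol apart.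

The charges are IAO charges. The labelled atoms are C7, O8 and O6 of the three-atom chain and C9 and C4 of the double bond, and at them C7-C9 and O6-C4 form, and C7-O8 and C9-C4 each drop to a single bond. Signs aside, the labelled atoms bear 0.11 e less charge at the transition state than at the reactant end of the path. Take 100 steps computed alike whose labelled atoms bear over 0.10 e less charge, signs aside, at the transition state: acetonitrile in the conductor-like model lowers the barrier in 31 of them, leaves it about the same in 36 and raises it in 33; this step is among the 31 with the lower barrier; in SMD acetonitrile lowers this step's barrier.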